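The forecaster saw the drawn structures, the list of bonds that change, the level of theory and the medium, and no number from the calculation. The reaction is `[CH2:4]=[CH2:9].NC(=O)[C:8](=O)[CH:1]=O>>NC(=O)[C:8](=O)[CH2:9][CH2:4][CH:1]=O`. The reactants are the alkene `[CH2:4]=[CH2:9]` and the tricarbonyl compound `NC(=O)[C:8](=O)[CH:1]=O`, and the product is the single molecule `NC(=O)[C:8](=O)[CH2:9][CH2:4][CH:1]=O`. In the second reactant C8 is a ketone carbon that carries the amide group, and C1 is the aldehyde carbon bonded to it. Between reactants and product C9-C8 forms, C4-C1 forms, and C8-C1 breaks. The double bond C9-C4 drops to a single bond. The four reacting atoms make a ring of four atoms at the saddle point, and in the product the two methylene groups stand between the two carbonyl carbons.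

The forecaster reasoned that the bond between the two carbonyl carbons should be weak for a carbon-carbon single bond. It reasoned that exchanging this bond and a pi bond for two ordinary sigma bonds should leave the product clearly below the reactants in energy. The forecaster argued that a four-centre exchange would suffer from poor overlap between the sigma bond being given up and the pi bond being consumed, so that the barrier should stay very high. For the geometry two considerations were weighed. The forecaster thought that a stable product should place the transition state at a point where the new bonds are still incomplete. It reasoned that the poor overlap would nevertheless demand marked stretching of the old bond. The forecaster concluded that the transition state should be central, with the new bond to the ketone carbon expected to be somewhat longer than the stretched old one.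

The geometry of the ring is taken up next. At the saddle point the calculation gives 1.72 Å for C9-C8 and 2.27 Å for C4-C1 and 1.80 Å for C8-C1 at the transition state. For what follows, by bond order is meant the Wiberg bond order in the IAO basis, by charge the IAO charge, at B3LYP-D3(BJ)/def2-SVP on the data set's geometries. The calculation gives a C9-C8 bond order of 0.65 at the transition state, a C4-C1 bond order of 0.19 and a C8-C1 bond order of 0.57. The former double bond shows a C9-C4 bond order of 1.24. On how far each bond has come: C9-C8 stands at 65% of its change in bond order, and C4-C1 stands at 19% of its change in bond order. For the old bond, C8-C1 stands at 39% of its change in bond order. Across the ring, the three forming and breaking bonds have made 41% of their change in bond order on average. On the two new bonds: at the transition state, C4-C1 is less advanced than C9-C8. The charges in the ring are given by the calculation as C8 with a charge of 0.23 e at the transition state, C1 with a charge of 0.20 e and C4 with a charge of -0.15 e. The fourth ring atom is C9 with a charge of -0.27 e.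

The energies need a convention: the level is B3LYP-D3/TZVP in the gas phase and the energies are given in electronic energy, unless something else is named; a barrier is counted from the separate reactants, each as the data set optimised it on its own. The energies are the RGD1 data set's own, at B3LYP-D3/TZVP; the set assigned the saddle point to this reaction with a trained classifier and reports no path followed from it at a DFT level; bond orders and charges are ours, at B3LYP-D3(BJ)/def2-SVP on the data set's geometries. The calculation gives a barrier of 42.3 kcal/mol in electronic energy at B3LYP-D3/TZVP in the gas phase (above the separate reactants, each as the data set optimised it on its own). For the balance of the two sides it gives a reaction energy of -38.1 kcal/mol in electronic energy at B3LYP-D3/TZVP in the gas phase (between the molecules of the two sides, each as the data set optimised it on its own). The back reaction has, by the calculation, a reverse barrier of 80.4 kcal/mol in electronic energy at B3LYP-D3/TZVP in the gas phase (above the product as the data set optimised it on its own).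

The verdicts come item by item. On the height of the saddle point: the blind forecast of 55.0 kcal/mol for the barrier in electronic energy at B3LYP-D3/TZVP in the gas phase (above the separate reactants, each as the data set optimised it on its own) came out 12.7 kcal/mol too high. On the new bond to the ketone carbon: the blind forecast of 2.20 Å for C9-C8 at the transition state came out 0.48 Å too long. On the old bond: the forecast of 2.10 Å for C8-C1 came out 0.30 Å too long. On the position of the saddle point: the blind forecast that the transition state would be central holds: the transition state is central.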